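`[Ni:5](<-[C:4]1N(c2c(cc(C)cc2C)C)CCN1c1c(C)cc(C)cc1C)([CH2:3][CH2:6]c1sn(c(c1Cl)=O)CC)[Cl:2]`

Ni5 keeps C4 and Cl2 on both sides of the step. C3-C6 stays bonded as well. The ring at C4 keeps a mesityl group on each nitrogen, and the ring on C6 keeps its chlorine, its carbonyl and its ethyl group. Here is the step: `[Ni:5](<-[C:4]1N(c2c(cc(C)cc2C)C)CCN1c1c(C)cc(C)cc1C)([CH2:3][CH2:6]c1sn(c(c1Cl)=O)CC)[Cl:2]>>[NiH:5]<-1([Cl:2])(<-[C:4]2N(c3c(cc(C)cc3C)C)CCN2c2c(cc(C)cc2C)C)<-[CH2:3]=[CH:6]1c1sn(c(=O)c1Cl)CC`. In kind, the step is a beta-hydride elimination at nickel. I read the metal first. In the starting complex Ni5 carries a dimesityl imidazolidinylidene carbene and chloride. The structures and energies come from a neural network potential named OrbMol v2. I look for what the sketch leaves out. At the start H6 and C6 are held by Ni5 in an agostic contact, which the drawing leaves out. As drawn, Ni5-H6 forms, and C6-H6 breaks; C6 joins Ni5 as part of the bound alkene. At the start C3 stands across Ni5 from C4, at the end the former H6 from Cl2; forms with the ligands rearranged were not examined.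

The forecaster saw the structures, the type of step, the method and a remark on the start, and no number. The forecaster took the start for a neutral nickel alkyl with its beta hydrogen already against the metal and C6 near it, and judged that much of the reorganisation had been paid for. The strong donor C4, lying across from C3, was thought to loosen Ni5-C3 and ease its change into a side-on alkene hold, while chloride left the metal electrophilic enough to pull on C6-H6. The heteroaryl ring on C6 seemed likely to conjugate with the growing alkene and, being electron-poor, to accept electron density from nickel, and both effects would help the late side of the path. The mesityl groups were judged to shield the metal without obstructing the shift. The forecaster reasoned that a genuine stabilised minimum and a somewhat crowded secondary C6 stood against all this and kept the barrier from vanishing. Short nickel-hydrogen bonds and a hydrogen already near the metal led the forecaster to place H6 largely on nickel at the transition state, with Ni5-H6 only a little longer than in a finished hydride.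

Now the calculation. I start with the contact itself. In the starting form C6-H6 is 1.22 Å. Ni5-C6 is 2.11 Å in the starting form. I follow the hydrogen next. Ni5-H6 passes from 1.62 Å in the starting form to 1.45 Å at the top of the barrier and to 1.43 Å in the final form. For Ni5-H6 in the transition structure the guess was 1.47 Å, 0.02 Å too long. No length is given for C6-H6 at the saddle, where the method is less certain. I turn to the carbon chain. C3-C6 passes from 1.48 Å through 1.40 Å at the top of the barrier to 1.36 Å. Ni5-C3 is 1.88 Å in the starting form and 1.99 Å at the top of the barrier. Then the ligands that stay. In the starting form Ni5-C4 is 1.95 Å, at the top of the barrier 1.90 Å, in the final form 1.87 Å. At the top of the barrier Ni5-Cl2 is 2.22 Å; it is 2.17 Å in the starting form and 2.25 Å in the final form.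

I come to the energies. OrbMol v2 imitates ωB97M-V/def2-TZVPD; a small network taught at this level on like steps corrected its electronic energies. All three points were computed with paired spins, as a singlet. Gas-phase electronic energy is meant, measured from the starting minimum. I find a 2.7 kcal/mol barrier. One initial conformer lies behind the barrier. The end lies at 0.9 kcal/mol against the start, which counts as level. The guess of 7.0 kcal/mol for the barrier was 4.3 kcal/mol too high. I weigh the way back too. One barrier of the step, forward or back, is near the method's error. Zero-point energy is left out of the electronic energies, while a hydrogen moves in this step. The reverse barrier stays below one kcal/mol once zero-point energy is added. I close the page with its frame. This is a single step of the cycle, from a complex taken as formed.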